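`O=C(C(F)(F)F)[C@@H:3]1[N:9]([N:4]=O)[CH2:1]1`

The reactant is built on a three-membered ring with one nitrogen and two carbons. The ring nitrogen, N9, carries a nitroso group through its bond to N4. The ring carbon C3 bears one hydrogen and a carbonyl group, and that carbonyl carbon carries a trifluoromethyl group. The other ring carbon, C1, is a methylene end, with nothing on it but two hydrogens.

As drawn, the step reads `O=C(C(F)(F)F)[C@@H:3]1[N:9]([N:4]=O)[CH2:1]1>>O=[N+:4]=[N-:9].O=C(C(F)(F)F)[CH:3]=[CH2:1]`.

As drawn, from left to right, this step is a cheletropic loss of nitrous oxide from an N-nitrosoaziridine.

Both ring bonds to nitrogen go: C1-N9 breaks and C3-N9 breaks. In the drawing, C1-C3 rises to a double bond and N9-N4 rises to a double bond. The carbonyl group, with its trifluoromethyl group, stays on C3 in the second product.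

How high is the saddle point on the way there, and from which point is that height counted? Does the number stay put when the level of theory changes?

What follows is electronic energy at ωB97M-V/def2-TZVP on geometries from B3LYP-D3(BJ)/def2-SVP in the gas phase wherever nothing else is named, with each barrier counted from the reactant at its lowest located minimum.

Counted this way, the step has a barrier of 30.8 kcal/mol in electronic energy above the reactant at its lowest located minimum at ωB97M-V/def2-TZVP//B3LYP-D3(BJ)/def2-SVP in the gas phase.

Only one molecule goes in, so there are no two partners to count from. What about the minimum at the end of the path itself, taken as a starting point of its own? From there the calculation has a barrier of 30.8 kcal/mol in electronic energy above the minimum at the reactant end of the path at ωB97M-V/def2-TZVP//B3LYP-D3(BJ)/def2-SVP in the gas phase.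

Now the level, with the structures held as they are. What do the different levels give for this one saddle point? Set side by side, the barrier in electronic energy above the reactant at its lowest located minimum in the gas phase, always with the saddle point and the minima on both sides as optimised at B3LYP-D3(BJ)/def2-SVP, comes to 23.1 kcal/mol at B3LYP-D3(BJ)/def2-SVP, 22.7 kcal/mol at B3LYP-D3(BJ)/6-31G(d), 30.8 kcal/mol at ωB97X-D/def2-SVP and 30.8 kcal/mol at ωB97M-V/def2-TZVP.

How large is each shift against the level that produced the geometries? One change concerns the basis set alone. In electronic energy in the gas phase, the change from B3LYP-D3(BJ)/def2-SVP to B3LYP-D3(BJ)/6-31G(d)//B3LYP-D3(BJ)/def2-SVP moves the barrier, counted from the reactant at its lowest located minimum, by 0.4 kcal/mol, which counts as about the same. The other change concerns the functional. In electronic energy in the gas phase, the change from B3LYP-D3(BJ)/def2-SVP to ωB97X-D/def2-SVP//B3LYP-D3(BJ)/def2-SVP raises the barrier, counted from the reactant at its lowest located minimum, by 7.7 kcal/mol.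

Where does the step lead, once the two products have formed?

The step has a -28.8 kcal/mol reaction energy in electronic energy between the minima at the two ends of the path at ωB97M-V/def2-TZVP//B3LYP-D3(BJ)/def2-SVP in the gas phase.

It also has a -31.6 kcal/mol reaction energy in electronic energy between the minima at the two ends of the path at B3LYP-D3(BJ)/def2-SVP in the gas phase.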